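`Cl[C:3]#[N+:7][N-:5]c1ccccc1.C[CH:6]=[CH2:1]>>C[C@H:6]1[N:5](c2ccccc2)[N:7]=[C:3](Cl)[CH2:1]1`

`Cl[C:3]#[N+:7][N-:5]c1ccccc1.C[Se][CH:6]=[CH2:1]>>C[Se][C@H:6]1[N:5](c2ccccc2)[N:7]=[C:3](Cl)[CH2:1]1`

As drawn, from left to right, either reaction is a 1,3-dipolar cycloaddition of a nitrile imine to an alkene.

The methyl member and the methylseleno member differ at one position, the group on C6: a methyl group in the methyl member, and in the methylseleno member a methylseleno group attached through selenium. The nitrile imine is common to both members. Its chain runs from C3 through N7 to N5, with a chlorine atom on C3 and a phenyl ring on N5; as drawn, N7 carries the formal positive charge and N5 the formal negative charge. The partner in each member is a terminal alkene, with a methylene end at C1 and the varied group on its other carbon, C6. In both members two bonds form, C3-C1 and N5-C6, and C1-C6 drops to a single bond. No bond breaks as drawn. The varied group therefore stands directly on an atom that gains a bond. Each product is a ring of five atoms: C1, C3, N7, N5 and C6. In this ring C3 retains its chlorine atom and is double-bonded to N7, N5 retains its phenyl ring, C1 is a methylene carbon, and C6 is a stereocentre bearing the varied group.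

The numbers compared are electronic energies in the gas phase; which barrier is the lower is said only for gaps over 1.0 kcal/mol; one set of geometries, from B3LYP-D3(BJ)/def2-SVP, serves both levels; either member's barrier starts from the separated molecules.

The methyl member's barrier stands at 4.8 kcal/mol and the methylseleno member's at 3.2 kcal/mol at M06-2X/def2-TZVP; the gap is 1.6 kcal/mol, and the lower barrier is the methylseleno member's.

For the methyl member the barrier at ωB97M-V/def2-TZVP is 3.4 kcal/mol, for the methylseleno member it is 2.1 kcal/mol: the methylseleno member has the lower one, by 1.3 kcal/mol.

The methyl member's barrier moves by -1.4 kcal/mol from M06-2X/def2-TZVP to ωB97M-V/def2-TZVP, the methylseleno member's by -1.1 kcal/mol; the methylseleno member's barrier less the methyl member's makes a gap of -1.6 kcal/mol before the change and of -1.3 kcal/mol after, a move of 0.3 kcal/mol.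

For the 115 pairs counted in this class, which 134 reactions make up, the sizes of the moves have these medians: 1.4 kcal/mol for a barrier, 0.2 kcal/mol for a gap; for eight of ten gaps the move is 0.4 kcal/mol or less; the order that is called at M06-2X/def2-TZVP, in 83 pairs, stands at ωB97M-V/def2-TZVP in 81, is turned round in none and is too close to call in 2; the count holds this pair too.

When a further pair of the class is taken up, carry the gap over from M06-2X/def2-TZVP to ωB97M-V/def2-TZVP unchanged and allow 0.4 kcal/mol, which covers eight cases of ten; a single barrier is another matter: its median move, 1.4 kcal/mol, is at least twice the gap's, 0.2 kcal/mol; these numbers leave aside how near either level comes to the truth.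

With 0.3 kcal/mol, the move of this pair's gap lies within the 0.4 kcal/mol that eight of ten keep; the methylseleno member has the lower barrier at M06-2X/def2-TZVP and at ωB97M-V/def2-TZVP alike: the order holds.

How often such an estimate holds was counted on some computed cases of the class; for further cases it may hold less often.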